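Notes on this step, for later. Reactant end: two partners, each still as drawn, the allene `C=C=C` and the hydroxylamine `CC(C)NO`. The whole step with its labels is `C=[C:3]=[CH2:1].C[CH:8]([NH:2]O)[CH3:7]>>C/[CH:8]=[N:2]/O.C=[C:3]([CH3:1])[CH3:7]`.

Reading the partners: in the allene, C3 is the central carbon, double-bonded to two methylene ends, and C1 is one of those ends. In the hydroxylamine, N2 carries the hydroxyl group and H2 and is bonded to C8. C8 carries a hydrogen and two methyl groups, and C7 is one of those methyl carbons.

Reading across to `C/[CH:8]=[N:2]/O` and `C=[C:3]([CH3:1])[CH3:7]`: two bonds form and two break. C1-H2 forms, C7-C3 forms, H2-N2 breaks, C7-C8 breaks. C8-N2 rises to a double bond, and C1-C3 drops to a single bond. So H2 moves from N2 to C1, and the methyl group of C7 moves from C8 to C3. The hydroxyl group stays on N2, and C8 keeps its hydrogen and its other methyl group. C3 ends up carrying C1, C7 and the untouched methylene end, and C1 ends up as a methyl carbon. Counting round C1, C3, C7, C8, N2 and H2 gives a ring of six atoms at the transition state.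

Conventions for all that comes below: what follows is electronic energy at B3LYP-D3(BJ)/def2-SVP in the gas phase wherever nothing else is named, with each barrier counted from the complex of the two partners. Also, by bond order is meant the Wiberg bond order in the IAO basis.

Look at C7, between C8 and C3, and at H2 on N2. 27% into the stretch of the path in which the bonds change, the electronic energy at B3LYP-D3(BJ)/def2-SVP in the gas phase stands at 71.5 kcal/mol above the complex of the two partners; C1-H2 is 1.84 Å long (bond order 0.08), C7-C3 is 2.25 Å long (0.16), H2-N2 is 1.04 Å long (0.82), C7-C8 is 1.99 Å long (0.76).

Where does the transition state lie? The transition state comes at 47% of the stretch of the path in which the bonds change.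

How high does it stand? The calculation gives it an 82.3 kcal/mol barrier in electronic energy above the complex of the two partners at B3LYP-D3(BJ)/def2-SVP in the gas phase. Beside it stands a 90.1 kcal/mol barrier in electronic energy above the complex of the two partners at ωB97M-V/def2-TZVP//B3LYP-D3(BJ)/def2-SVP in the gas phase.

How far along are C1-H2, C7-C3, H2-N2 and C7-C8 at the transition state? The four forming and breaking bonds have made 36% of their change in bond order at the transition state, on average: by that measure (under 40% early, over 60% late) it is early; where it lies on the way, in per cent of the stretch, is another measure. The path has a single stage.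

Now look again at H2, between N2 and C1, and at C7, between C8 and C3. 76% into the stretch of the path in which the bonds change, the electronic energy at B3LYP-D3(BJ)/def2-SVP in the gas phase stands at 40.2 kcal/mol above the complex of the two partners; C1-H2 is 1.11 Å long (bond order 0.80), C7-C3 is 1.86 Å long (0.90), H2-N2 is 1.65 Å long (0.12), C7-C8 is 2.30 Å long (0.08). The point at 76% of that stretch is not the path's end: its energy stands 68.9 kcal/mol above the minimum at the product end of the path. The step comes with a reaction energy of -28.7 kcal/mol in electronic energy between the minima at the two ends of the path at B3LYP-D3(BJ)/def2-SVP in the gas phase.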